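`[Pd+:2](<-[P:3](C)(C)c1ccccc1)(<-[OH:5][B-:6](O)(O)[c:1]1ccc(cc1)F)[c:4]1sc(NC(N2CCN(C([C@@H]3NCCN(C3)C(C)C)=O)CC2)=O)nc1C(C)(C)C`

A thiazolyl group is bound to Pd2 through C4, and a para-fluorophenyl group is bound to B6 through C1. The step reads: `[Pd+:2](<-[P:3](C)(C)c1ccccc1)(<-[OH:5][B-:6](O)(O)[c:1]1ccc(cc1)F)[c:4]1sc(NC(N2CCN(C([C@@H]3NCCN(C3)C(C)C)=O)CC2)=O)nc1C(C)(C)C>>[Pd:2](<-[OH:5][B:6](O)O)(<-[P:3](C)(c1ccccc1)C)([c:4]1c(nc(NC(=O)N2CCN(CC2)C(=O)[C@H]2CN(CCN2)C(C)C)s1)C(C)(C)C)[c:1]1ccc(F)cc1` What happens here is the transmetalation of an aryl boronate to palladium. Pd2 also carries O5, a hydroxyl oxygen of the boronate, and B6 carries further hydroxyl groups beside O5 and C1. Behind the energies and coordinates stands OrbMol v2, which is a neural network potential. The phosphine is dimethylphenylphosphine, bound through P3. The thiazole ring holds a tert-butyl group beside C4 and, across the ring, a urea chain that ends in a piperazine amide. The drawing leaves it out, but C1 bridges B6 and Pd2 from the start. The bond Pd2-C1 is completed, and C1-B6 is lost. Only this step of the coupling was computed, starting from the bound boronate.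

The forecaster saw only the drawing. The forecaster read palladium as a cationic square-planar centre and the boronate as already anionic, with no base left to supply, and placed the electron-rich ipso carbon C1 in the vacant site opposite P3, so that much of the organisational cost seemed paid in the starting minimum. The forecaster pictured an intramolecular shift through the ring of Pd2, O5, B6 and C1, with C1 handing its electron pair to palladium while boron relaxed from tetrahedral to trigonal and stayed attached through O5 as neutral boric acid. Charge neutralisation in the gas phase seemed to favour this, and the para fluorine was judged to weaken the donation of C1 very little. Against the shift the forecaster set the strain of the ring and the entry of C1 opposite a fairly strong phosphine donor, a milder demand than entry opposite a carbon, while the tert-butyl group was dismissed as sitting away from the boron side. The forecaster therefore settled on a modest barrier and a fairly early to middling saddle point, with the forming bond only a little longer than its final length and the breaking bond only moderately stretched.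

The calculation then gave its answer. Numbers mean gas-phase electronic energy, measured from the starting form. The path crosses a saddle point 12.2 kcal/mol above the start. The barrier rests on a single starting conformer. The end minus the start comes to -0.4 kcal/mol, and the two count as level. For the barrier the forecast came to 9.0 kcal/mol, 3.2 kcal/mol too low. The potential was fitted to ωB97M-V/def2-TZVPD. Pd2-C1 runs from 2.36 Å at the start to 2.15 Å in the transition state and to 2.04 Å at the end. The guess for the forming bond at the saddle point, 2.25 Å, turned out 0.10 Å too long. C1-B6 goes from 1.65 Å at the start to 2.00 Å at the transition state. The guess of 1.85 Å for the breaking bond at the transition state came out 0.15 Å too short. At the transition state the four atoms on Pd2 pair off, C1 across from P3 and O5 across from C4. The angle C1-Pd2-O5 is 69° at the start, 80° at the transition state and 87° at the end. At the transition state the sum of the three oxygen-boron-oxygen angles at B6 comes to 342°; it is 328° at the start and 360° at the end. B6-O5 passes from 1.55 Å through 1.47 Å at the transition state to 1.40 Å. Pd2-O5 is 2.12 Å at the start and 2.15 Å in the transition state. Pd2-P3 runs from 2.25 Å through 2.32 Å at the transition state to 2.39 Å.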